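The diene `[CH2:1]=[CH:8][C:4](=[CH2:7])F` carries a fluorine on C4, one of its two inner carbons; C8 beside it bears only hydrogen, and both ends, C1 and C7, are plain methylene groups. The partner `C[C:3]1=[CH:5]CCC1=O` is a five-membered ring ketone whose ring double bond is C3-C5. C3 carries a methyl group and sits next to the carbonyl carbon, while C5 has one hydrogen and a ring methylene as neighbour.

To reach `C[C@:3]12[CH2:1][CH:8]=[C:4](F)[CH2:7][C@H:5]1CCC2=O`, C1-C3 forms and C7-C5 forms. C1-C8 drops to a single bond, C4-C7 drops to a single bond, C3-C5 drops to a single bond, and C8-C4 rises to a double bond. The reacting atoms make a ring of six at the transition state, which is endo. C3 ends up bonded to four carbons, and the fluorine ends up on the new double bond.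

How high is the climb to this saddle point? And from where is it counted, and with which method?

A convention is needed before any energy is quoted: what follows is electronic energy at ωB97M-V/def2-TZVP on geometries from B3LYP-D3(BJ)/def2-SVP in the gas phase wherever nothing else is named, with each barrier counted from the separated molecules. On that footing the calculation gives a barrier of 22.1 kcal/mol in electronic energy above the separated molecules at ωB97M-V/def2-TZVP//B3LYP-D3(BJ)/def2-SVP in the gas phase.

Is there a second place from which to start counting? The same saddle point also shows a barrier of 24.5 kcal/mol in electronic energy above the complex of the two partners at ωB97M-V/def2-TZVP//B3LYP-D3(BJ)/def2-SVP in the gas phase. How far apart are the two starting points at the method used for the geometries? There, counted from the complex of the two partners the barrier in electronic energy at B3LYP-D3(BJ)/def2-SVP in the gas phase is 3.9 kcal/mol higher than counted from the separated molecules. Keep basis-set superposition in mind: with a double-zeta basis, partners that sit close use each other's basis functions, so the complex and the saddle point both come out a few kcal/mol too low relative to the separated molecules.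

Next comes the method. What do other methods make of the very same structures? Side by side, with the saddle point and the minima on both sides kept as optimised at B3LYP-D3(BJ)/def2-SVP, the barrier in electronic energy above the separated molecules in the gas phase comes to 14.9 kcal/mol at B3LYP-D3(BJ)/def2-SVP, 19.4 kcal/mol at B3LYP-D3(BJ)/def2-TZVP, 16.6 kcal/mol at PBE0-D3(BJ)/def2-TZVP, 18.6 kcal/mol at ωB97X-D/def2-SVP and 22.1 kcal/mol at ωB97M-V/def2-TZVP. Against the geometry's own method, going from B3LYP-D3(BJ)/def2-SVP to B3LYP-D3(BJ)/def2-TZVP//B3LYP-D3(BJ)/def2-SVP, in electronic energy in the gas phase, raises the barrier, counted from the separated molecules, by 4.5 kcal/mol. With another functional, going from B3LYP-D3(BJ)/def2-SVP to PBE0-D3(BJ)/def2-TZVP//B3LYP-D3(BJ)/def2-SVP, in electronic energy in the gas phase, raises the barrier, counted from the separated molecules, by 1.7 kcal/mol. Keeping the basis set of the geometries, going from B3LYP-D3(BJ)/def2-SVP to ωB97X-D/def2-SVP//B3LYP-D3(BJ)/def2-SVP, in electronic energy in the gas phase, raises the barrier, counted from the separated molecules, by 3.6 kcal/mol.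

What does a surrounding medium do to the climb? For the one solvent, going from the gas phase to a conductor-like polarizable continuum model of toluene at B3LYP-D3(BJ)/def2-SVP, in electronic energy, moves the barrier, counted from the separated molecules, by 0.1 kcal/mol, which counts as about the same, and going from the gas phase to the SMD (solvation model based on density) continuum model of toluene at B3LYP-D3(BJ)/def2-SVP, in electronic energy, moves the barrier, counted from the separated molecules, by 0.7 kcal/mol, which counts as about the same. For the other solvent, going from the gas phase to a conductor-like polarizable continuum model of acetonitrile at B3LYP-D3(BJ)/def2-SVP, in electronic energy, moves the barrier, counted from the separated molecules, by 0.2 kcal/mol, which counts as about the same, and going from the gas phase to the SMD (solvation model based on density) continuum model of acetonitrile at B3LYP-D3(BJ)/def2-SVP, in electronic energy, moves the barrier, counted from the separated molecules, by 0.1 kcal/mol, which counts as about the same.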